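`FC(F)(F)C(F)(F)[CH:8]=[CH2:7].CC(C)[C:1](=[O:9])[O:2][OH:6]>>FC(F)(F)C(F)(F)[C@@H:8]1[CH2:7][O:6]1.CC(C)[C:1]([OH:9])=[O:2]`

`FC(F)(F)C(F)(F)[CH:8]=[CH2:7].Clc1ccc([C:1](=[O:9])[O:2][OH:6])cc1>>FC(F)(F)C(F)(F)[C@H:8]1[CH2:7][O:6]1.Clc1ccc([C:1]([OH:9])=[O:2])cc1`

As drawn, from left to right, either reaction is an epoxidation of an alkene by a peracid (the Prilezhaev reaction).

In both the isopropyl member and the 4-chlorophenyl member, the alkene is the same molecule. C7 is a methylene end, double-bonded to C8, and C8 carries a pentafluoroethyl group. The peracid end is the same as well: C1 is double-bonded to O9 and single-bonded to O2, and the chain runs on from O2 to O6 to H6.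

O6 is the oxygen that the alkene takes up. C7-O6 forms and C8-O6 forms, which closes a three-membered ring of C7, C8 and O6, and C7-C8 drops to a single bond. On the peracid side, O6-O2 breaks and O6-H6 breaks, while H6-O9 forms. C1-O9 drops to a single bond and O2-C1 rises to a double bond, so the two oxygens on C1 trade roles.

The one group that is changed sits on C1. It is an isopropyl group in the isopropyl member and a para-chlorinated benzene ring in the 4-chlorophenyl member. This group is attached next to the reacting atoms: C1 stands between it and O2 and O9, and the group has no bond to the alkene.

The products are the epoxide, with the pentafluoroethyl group on C8, and a carboxylic acid that keeps the changed group on C1.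

The zero of both barriers is the separated molecules; no lower barrier is named where the two lie within 1.0 kcal/mol; every barrier below is an electronic energy in the gas phase; each structure is the one optimised at B3LYP-D3(BJ)/def2-SVP, whatever the level of its energy.

At M06-2X/def2-TZVP the barrier is 34.3 kcal/mol for the isopropyl member and 32.9 kcal/mol for the 4-chlorophenyl member; the 4-chlorophenyl member's is the lower by 1.4 kcal/mol.

At ωB97M-V/def2-TZVP the calculation gives 29.8 kcal/mol for the isopropyl member and 28.2 kcal/mol for the 4-chlorophenyl member; the 4-chlorophenyl member's is the lower by 1.6 kcal/mol.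

With the change of level the isopropyl member's barrier moves by -4.5 kcal/mol and the 4-chlorophenyl member's by -4.7 kcal/mol; the gap, the 4-chlorophenyl member's barrier less the isopropyl member's, goes from -1.4 kcal/mol to -1.6 kcal/mol: a move of 0.2 kcal/mol.

With 570 pairs of 412 reactions of this class counted, a barrier's move has a median size of 4.1 kcal/mol, a gap's move one of 0.2 kcal/mol, and eight of ten gaps move by no more than 0.5 kcal/mol; among the 443 pairs with a called gap at M06-2X/def2-TZVP the order is the same at ωB97M-V/def2-TZVP for 422, the other way round for none and too close to call for 21; this pair is among those counted.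

For a further pair of this class, carry the gap over from M06-2X/def2-TZVP to ωB97M-V/def2-TZVP unchanged and allow 0.5 kcal/mol, which covers eight cases of ten; the barriers themselves move at least twice as far: 4.1 kcal/mol in the median against 0.2 kcal/mol; the 0.5 kcal/mol comes from the spread of the gaps' moves and holds nothing of the error of either level.

With 0.2 kcal/mol, the move of this pair's gap lies within the 0.5 kcal/mol that eight of ten keep; the pair's order holds: the 4-chlorophenyl member has the lower barrier at M06-2X/def2-TZVP and at ωB97M-V/def2-TZVP.

How often such an estimate holds was counted on some computed cases of the class; for further cases it may hold less often.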